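Take the groups on and next to the reacting atoms as you read this step: `FC(F)(F)/[C:1]([CH:9]=[CH2:4])=[CH:5]\CCC/[CH:3]=[CH:6]/C(F)(F)F>>FC(F)(F)[C:1]1=[CH:9][CH2:4][C@H:6](C(F)(F)F)[C@H:3]2CCC[C@@H:5]12`. The step drawn here, read from left to right, is an intramolecular Diels-Alder reaction. What do you see on the left? One open chain with three carbon-carbon double bonds and two trifluoromethyl groups. C4 is a methylene end, double-bonded to C9, and C9 carries one hydrogen. C9 is attached to C1, which bears one of the trifluoromethyl groups and is double-bonded to C5. C5 carries one hydrogen, and these four carbons, C4, C9, C1 and C5, make up the diene. From C5 a chain of three methylene groups runs to C3, which carries one hydrogen and is double-bonded to C6. Where is the second trifluoromethyl group? On C6, beside one hydrogen. And on the right? One molecule with two fused rings, one six-membered and one five-membered, and a single carbon-carbon double bond. Which bonds are new? Two bonds form, C4-C6 and C5-C3. C4-C6 joins the methylene end to the carbon bearing a trifluoromethyl group, and C5-C3 joins the two carbons at the ends of the methylene chain. The two rings share C5-C3, and the three methylene groups complete the five-membered ring. What becomes of the double bonds on the left? C4-C9 drops to a single bond, C1-C5 drops to a single bond, and C6-C3 drops to a single bond, while C9-C1 rises to a double bond. The product is drawn with defined stereochemistry at three carbons: C6, C3 and C5. The comparison is of electronic energies in the gas phase; both levels are run on one set of geometries, from B3LYP-D3(BJ)/def2-SVP; by reaction energy is meant the difference between the reactant and the product, each at its lowest located minimum. This step's reaction energy reads -42.0 kcal/mol at M06-2X/def2-TZVP and -44.2 kcal/mol at ωB97M-V/def2-TZVP, a shift of -2.2 kcal/mol. Over 360 counted steps of this class, shifts run from -4.0 kcal/mol to -2.5 kcal/mol in eight cases of ten, with a median of -3.2 kcal/mol; this step is among those counted and lies over that span. As to a further step of the class, the reaction energy at ωB97M-V/def2-TZVP is estimated as the one at M06-2X/def2-TZVP less 3.2 kcal/mol, usually to within 0.8 kcal/mol (how far that span reaches from its median); it is the shift's spread that the margin measures: how near either level comes to the true value is another matter. Applied to this step, the rule turns -42.0 kcal/mol into -45.2 kcal/mol (less 3.2 kcal/mol), where ωB97M-V/def2-TZVP gives -44.2 kcal/mol; the two values lie 1.0 kcal/mol apart, outside the margin.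

How often such an estimate holds was counted on some computed cases of the class; for further cases it may hold less often.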